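The question: starting from the structures, how does the path run to the ring, how high is its barrier, and where does its transition state lie?

At the reactant end of the path, the two partners stand as drawn on the left of the reaction: `C1CC1[N+:2](=[CH2:9])[O-:3].C[C:8](C)=[CH2:5]>>C[C:8]1(C)[O:3][N:2](C2CC2)[CH2:9][CH2:5]1`. The left-hand molecule has a cyclopropyl group on N2, a double bond from N2 to the methylene carbon C9, and a single bond from N2 to O3; N2 carries a formal positive charge and O3 a formal negative charge. The other partner has a double bond between the methylene carbon C5 and C8, and C8 bears two methyl groups. The molecule on the right of the arrow has no formal charges, and it holds a five-membered ring with oxygen and nitrogen side by side. Reading round that ring, O3 is bonded to N2, N2 to C9, C9 to C5, C5 to C8, and C8 back to O3. Two bonds form, C9-C5 and O3-C8. C9-N2 drops to a single bond, and C5-C8 drops to a single bond. N2 keeps the cyclopropyl group, and C8 keeps both methyl groups.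

As drawn, from left to right, this step is a 1,3-dipolar cycloaddition of a nitrone to an alkene.

What follows is electronic energy at B3LYP-D3(BJ)/def2-SVP in the gas phase, with each barrier counted from the complex of the two partners, wherever nothing else is named. By bond order is meant the Wiberg bond order in the IAO basis.

Along the path, the atoms to watch are C9 and C5 on one side, and O3 and C8 on the other. 23% into the stretch of the path in which the bonds change, the electronic energy at B3LYP-D3(BJ)/def2-SVP in the gas phase stands at 10.6 kcal/mol above the complex of the two partners; C9-C5 is 2.50 Å long (bond order 0.13), O3-C8 is 2.40 Å long (0.11).

Where does the transition state lie? The transition state comes at 46% of the stretch of the path in which the bonds change. How high does it stand? The calculation finds a barrier of 14.9 kcal/mol in electronic energy above the complex of the two partners at B3LYP-D3(BJ)/def2-SVP in the gas phase. Beside it stands a barrier of 18.1 kcal/mol in electronic energy above the complex of the two partners at ωB97M-V/def2-TZVP//B3LYP-D3(BJ)/def2-SVP in the gas phase. Is this transition state early or late? At the transition state the two forming bonds stand, on average, at 36% of their change in bond order; under 40% counts as early and over 60% as late, so it is early; the per cent of the stretch measures something else, the place on the way. Along the path the bonds change in one stage.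

Past the saddle point, the atoms to read again are C9 and C5, and O3 and C8. 98% into the stretch of the path in which the bonds change, the electronic energy at B3LYP-D3(BJ)/def2-SVP in the gas phase stands at 17.8 kcal/mol below the complex of the two partners; C9-C5 is 1.58 Å long (bond order 0.96), O3-C8 is 1.62 Å long (0.81). The path goes on beyond the point at 98% of that stretch: the energy there is still 6.2 kcal/mol above the minimum at the product end of the path. The calculation gives a reaction energy of -24.0 kcal/mol in electronic energy between the minima at the two ends of the path at B3LYP-D3(BJ)/def2-SVP in the gas phase.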